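In the reaction `N#Cc1cccc(-c2ccc(-[c:9]3[n:5][s:1][c:3](=O)[o:2]3)cc2)c1>>N#Cc1cccc(-c2ccc([C:9]#[N+:5][S-:1])cc2)c1.O=[C:3]=[O:2]`, two bonds have to break, C9-O2 and S1-C3, and no bond forms between atoms that start out unbonded. The reactant carries a five-membered ring with one sulfur, one nitrogen, one oxygen and two carbon atoms. Walking round the ring from C9, one meets N5, S1, C3 and O2, and O2 is bonded back to C9. C3 bears a carbonyl oxygen outside the ring, and C9 bears a para-substituted benzene ring, which leads on to a second benzene ring with a cyano group in the meta position. Cutting C9-O2 and S1-C3 divides the ring into two fragments. O2 is the atom through which the departing fragment was tied to C9, and C3 is the atom through which it was tied to S1. That fragment leaves as carbon dioxide, and C3-O2 rises to a double bond in it. C9-N5 is a ring bond in the reactant and a triple bond in the product. In that product, a nitrile sulfide, N5 carries a formal positive charge and S1 a formal negative charge, whereas the reactant as drawn carries no formal charges. The bond between N5 and S1 stands in both structures and is absent from the changes. The cyano group and the bond between the two benzene rings stay untouched. The drawn ends of the step name these changes; they leave open how high the path runs between them. How high is the saddle point between this ring and the two fragments?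

Each number in a solvent rests on single points at the gas-phase geometries, in electronic energy at B3LYP-D3(BJ)/def2-SVP, and is set against the gas phase; the barrier is counted from the minimum at the reactant end of the path; up to 0.5 kcal/mol counts as about the same. For the loss of carbon dioxide from the ring, the calculation gives a barrier of 34.1 kcal/mol in the gas phase. Acetonitrile lowers the barrier by 1.4 kcal/mol in the conductor-like model and lowers it by 1.8 kcal/mol in SMD. Toluene lowers the barrier by 0.6 kcal/mol in the conductor-like model and lowers it by 1.0 kcal/mol in SMD. Of the two solvents in the conductor-like model, acetonitrile gives the lower barrier, by 0.8 kcal/mol. The charges are IAO charges. The labelled atoms are the ring atoms C9, N5, S1, C3 and O2 as drawn; at them C9-O2 and S1-C3 break, and C9-N5 and C3-O2 gain bond order. Signs aside, the labelled atoms bear 0.20 e less charge at the transition state than at the reactant end of the path. In every 100 steps computed alike whose labelled atoms bear over 0.10 e less charge, signs aside, at the transition state, acetonitrile in the conductor-like model lowers the barrier in 31, raises it in 34 and leaves it about the same in 35: this step belongs to the 31 with the lower barrier; in SMD acetonitrile lowers this step's barrier. On the same geometries the more reliable ωB97M-V/def2-TZVP gives this step a gas-phase barrier of 41.9 kcal/mol.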